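Take the bonds first, and read them off the reaction as drawn: `COc1ccc(C(=O)Nc2c(Cl)cncc2Cl)c2ccc([C@H](C)[OH:8])nc12.CC(C)[C:1](=O)[n+:9]1ccc(N2CCCC2)cc1.CC(C)C(=O)[O-:5]>>COc1ccc(C(=O)Nc2c(Cl)cncc2Cl)c2ccc([C@H](C)[O:8][C:1](=O)C(C)C)nc12.CC(C)C(=O)[OH:5].c1c[n:9]ccc1N1CCCC1`. O8-C1 forms and H8-O5 forms, while C1-N9 breaks and O8-H8 breaks. The drawing shows an acyl transfer from an acyl pyridinium ion to an alcohol, with a carboxylate taking the proton.

Now, what sits on those atoms? O8 is the oxygen of a secondary alcohol. It carries H8 and is bonded to a carbon that bears a methyl group, a hydrogen and the fused ring system of the substrate. That ring system also carries a methoxy group and an amide, whose nitrogen links it to a pyridine ring with two chlorines. C1 is the carbonyl carbon of the isobutyryl group, and it carries a doubly bonded oxygen and an isopropyl group. N9 is the ring nitrogen of the pyridinium and bears the formal positive charge. Opposite N9 in that ring, the pyrrolidine ring is attached through its own nitrogen. O5 is an oxygen of the isobutyrate and bears the formal negative charge. In the products, O8 and C1 belong to an ester, O5 and H8 belong to a carboxylic acid, and N9 is a neutral ring nitrogen.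

So what do you have to ask? How long is each of these bonds at the transition state? How high does the barrier lie, and where do the products lie?

What do the two breaking bonds look like in the reactants? The optimised structures have C1-N9 measuring 1.48 Å at the path's start and an O8-H8 distance of 1.00 Å at the start of the path. Now the saddle point. The computation returns an O8-C1 length of 1.94 Å and H8-O5 at 1.15 Å and C1-N9 at 1.54 Å and O8-H8 at 1.25 Å at the transition state. Look at H8 in that list: it appears with both O8 and O5. C1 likewise appears with both O8 and N9. And the two new bonds in the products? Here the optimised structures have O8-C1 at 1.36 Å at the path's end and an H8-O5 distance of 0.98 Å at the path's end.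

You need a measure next: GFN2-xTB gave the bond orders, of Wiberg's kind. What does it say for the two new bonds at the saddle point? You read O8-C1 with a bond order of 0.33 at the saddle and H8-O5 with a bond order of 0.50. For the two breaking bonds you read C1-N9 with a bond order of 0.81 and O8-H8 with a bond order of 0.33.

Now the energies. For these, the measure is gas-phase electronic energy, from the minimum on the reactant side; in that minimum the molecules lie together as a single complex. Behind both energies and geometries stands OrbMol v2, a neural network potential. The potential approximates ωB97M-V/def2-TZVPD. A small network taught on like steps at the potential's target DFT level corrected the electronic energies. What is the barrier? The calculation arrives at a barrier of 9.0 kcal/mol. And where do the products lie? Here you have a reaction energy of -10.4 kcal/mol from start to end of the path, where the products lie together as one complex. Just one starting conformer and arrangement of the partners was followed. Zero-point energy is left out of the electronic energies, while a hydrogen moves in this step. The path ends with the pyridine off the carbon, and a shallow adduct in between cannot be ruled out at the reference level.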